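A: The forecaster saw the structures, the bonds that change, the level and the medium, and it saw no number of the calculation. The step is drawn as `c1ccc(-c2ccccc2[C:1]2=[CH:8][C:9](=[O:5])[C:3](=[O:6])[O:10]2)cc1>>c1ccc(-c2ccccc2[C:1]([CH:8]=[C:9]=[O:5])=[O:10])cc1.[C-:3]#[O+:6]`. The step drawn here, read from left to right, is a loss of carbon monoxide from a furan-2,3-dione to an alpha-oxoketene.

B: What can be read off the drawing?

A: The ring has five atoms: C1, C8, C9, C3 and O10. C3 carries O6 and sits between O10 and C9, while C9 carries O5. The biphenyl group stands on C1. Both O10-C3 and C3-C9 break, and C3 leaves with O6 as carbon monoxide. O10-C1 rises to a double bond, C8-C1 drops to a single bond, C9-C8 rises to a double bond and C3-O6 rises to a triple bond.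

B: Which of the two bonds at C3 did the forecaster think would stretch further?

A: The forecaster reasoned that C3-C9 linked two electron-poor carbonyl carbons and that each would stabilise its own fragment on cleavage. It expected C3-C9 to be considerably elongated at the transition state. The forecaster thought that O10-C3 would have partial double-bond character and would be reluctant to stretch. It expected only a moderate stretch there.

B: And the barrier, and the look of the saddle point?

A: The forecaster argued that the biphenyl unit would conjugate with the emerging carbonyl on C1 and would lower the barrier modestly. It reasoned that the stability of carbon monoxide would help as well. The forecaster guessed a value for the barrier on that reasoning. It pictured a transition state roughly central.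

B: Now the calculation. How high is the climb?

A: What follows is enthalpy at ωB97M-V/def2-TZVP on geometries from B3LYP-D3(BJ)/def2-SVP in the gas phase wherever nothing else is named, with each barrier counted from the minimum at the reactant end of the path. On the geometries optimised at B3LYP-D3(BJ)/def2-SVP, the saddle point's and those of the minima on both sides, the barrier in enthalpy above the minimum at the reactant end of the path in the gas phase comes to 26.4 kcal/mol at B3LYP-D3(BJ)/def2-SVP, 23.0 kcal/mol at B3LYP-D3(BJ)/def2-TZVP, 26.3 kcal/mol at M06-2X/6-311+G(d,p), 27.3 kcal/mol at ωB97X-D/6-311+G(d,p) and 26.0 kcal/mol at ωB97M-V/def2-TZVP. The blind forecast of 28.0 kcal/mol for the barrier in enthalpy above the minimum at the reactant end of the path at ωB97M-V/def2-TZVP//B3LYP-D3(BJ)/def2-SVP in the gas phase lies 2.0 kcal/mol over the calculated value and counts as a hit.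

B: And the two ends of the path?

A: The overall step carries a 9.7 kcal/mol reaction energy in enthalpy between the minima at the two ends of the path at ωB97M-V/def2-TZVP//B3LYP-D3(BJ)/def2-SVP in the gas phase. The saddle point has a single imaginary frequency of 285i cm-1, and the path runs in one stage.

B: What are the lengths there, taking the carbon-oxygen bond at C3 to begin with?

A: That bond starts with an O10-C3 distance of 1.39 Å at the reactant end of the path, and the optimised saddle point has an O10-C3 distance of 2.05 Å at the transition state. The forecast of 1.75 Å for O10-C3 is 0.30 Å shorter than the calculated value.

B: And the carbon-carbon bond at C3?

A: It starts with a C3-C9 distance of 1.56 Å at the reactant end of the path and reaches a C3-C9 distance of 2.07 Å at the transition state. The forecast of 2.05 Å for C3-C9 is 0.02 Å shorter than the calculated value and counts as a hit.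

B: What does the imaginary mode do with these two bonds?

A: Of the stretching of the two breaking bonds in the imaginary mode, C3-C9 makes up 64%.

B: How far have the bonds come at the saddle point?

A: Charges are IAO charges and bond orders are Wiberg bond orders in the IAO basis, at B3LYP-D3(BJ)/def2-SVP. The bond order of O10-C3 at the transition state, 0.26, is smaller than that of C3-C9, 0.37. The bonds of the ring carbons and O10 stand at an O10-C1 bond order of 1.55 at the transition state, a C9-C8 bond order of 1.44 and a C8-C1 bond order of 1.21. O10-C3 has made 74% of its change in bond order, and C3-C9 has made 58% of its change in bond order. Along the path O10-C3 changes before C3-C9. The step runs with a synchronicity of 0.88 at the transition state.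

B: And the position of the transition state on the path?

A: On average the two breaking bonds stand at 66% of their change in bond order at the transition state. The blind forecast that the transition state would be central does not hold: this is a late transition state.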